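On seeing `CN(O)[C:4](N)=[O:1]` beside `[CH3:6][CH2:8][OH:2]`, the forecaster thought of the alcohol giving up the parts of water to the carbonyl group, with `[CH2:6]=[CH2:8]` and `CN(O)[C:4](N)([OH:1])[OH:2]` as the products. The drawn structures say which bonds must change. O2-C4 forms and H6-O1 forms. C6-H6 breaks and C8-O2 breaks. The six reacting atoms C6, H6, O1, C4, O2 and C8 make up a ring at the transition state. In the product, C4 is a saturated carbon that bears two hydroxyl groups and two nitrogen atoms.

The forecaster reasoned that the products should lie above the reactants in energy. It argued that a strong carbonyl pi bond would be traded for a weaker alkene pi bond. In the forecaster's view the two nitrogen atoms would make the carbonyl carbon a poor electrophile, so that the attacking oxygen would gain little. The forecaster judged that a neutral alcohol oxygen should be a very poor leaving group from a primary saturated carbon. It reasoned that nothing in the ethyl fragment would stabilise positive charge at the carbon that gives up its oxygen. The forecaster thought that moving a hydrogen from a saturated carbon to a weakly basic carbonyl oxygen would be costly in itself. A high barrier was therefore expected. Since the forecaster pictured the products as lying high, it expected a late transition state. The breaking bond to hydrogen should then be substantially stretched, and the forming bond to hydrogen was expected to be fairly short.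

The saddle point and the energies are the RGD1 data set's: electronic energies at B3LYP-D3/TZVP in the gas phase, each side as the set optimised it, each molecule on its own. The set assigned the saddle point to this reaction with a trained classifier and reports no path followed from it at a DFT level. Bond orders (Wiberg, IAO basis) and IAO charges are ours, at B3LYP-D3(BJ)/def2-SVP on the set's geometries.

The hydrogen transfer is the natural place to begin with the geometry. The optimised saddle point has a C6-H6 distance of 1.27 Å at the transition state. On this breaking bond, the forecast of 1.38 Å for C6-H6 came out 0.11 Å too long, which counts as a hit. On the other side of the same hydrogen stands an H6-O1 distance of 1.38 Å. The forecast of 1.27 Å for H6-O1 came out 0.11 Å too short, which counts as a hit. The two carbon-oxygen contacts complete the ring, with an O2-C4 distance of 1.60 Å and a C8-O2 distance of 1.95 Å.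

Bond orders tell how much of each change is present at this one geometry. For the two bonds at O2: O2-C4 has made 68% of its change in bond order, and C8-O2 has made 57% of its change in bond order. For the two bonds at H6: C6-H6 has made 44% of its change in bond order, and H6-O1 has made 37% of its change in bond order. Between the two forming bonds the comparison is clear: at the transition state, H6-O1 is less advanced than O2-C4. The bonds that change only in order are described by a bond order of 1.23 for C4-O1 at the transition state and a bond order of 1.33 for C8-C6. Over the whole ring, on average the four forming and breaking bonds stand at 52% of their change in bond order. As to where the saddle point stands between the two sides, the blind forecast that the transition state would be late does not hold: the transition state is central.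

The energies remain. From reactants to products the calculation gives a 26.5 kcal/mol reaction energy. The back reaction, in which the alkene takes the hydrogen and the hydroxyl group again, meets a reverse barrier of 43.7 kcal/mol above the separate products. In the forward direction the saddle point stands as a 70.2 kcal/mol barrier above the separate reactants. On this height, the blind forecast of 56.0 kcal/mol for the barrier came out 14.2 kcal/mol too low.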